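The reactant `C[CH2:8]CC(N)(O)[C:5](=O)[OH:4]` is a carboxylic acid. Its carboxyl carbon C5 carries a carbonyl oxygen and the hydroxyl oxygen O4, and it is bonded to a carbon that holds an amino group and a hydroxyl group. A methylene group joins that carbon to C8. C8 bears a methyl group and the hydrogen H8. The products are the cyclobutanone `C[CH:8]1CC(N)(O)[C:5]1=O` and water, `[OH2:4]`.

Four bonds differ between the two drawings. C8-C5 forms and closes a carbon ring of four atoms. O4-H8 forms and completes the water molecule. C8-H8 breaks, and C5-O4 breaks. At the saddle point the reacting atoms C8, H8, O4 and C5 themselves make up a ring of four atoms.

What would one anticipate from the structures alone? The forecaster reasoned that nothing in the molecule would assist a hydrogen transfer from an unactivated carbon to a hydroxyl oxygen. It reasoned that the methyl group on C8 should offer only slight electron release, and that the amino and hydroxyl groups nearby would stay uninvolved. The barrier was therefore expected to be of the kind the forecaster thought usual for gas-phase four-centre eliminations that also build a small ring. On geometry, the forecaster argued that the two carbons could approach closely only once the hydrogen had largely shifted, so that the new carbon-carbon contact should still be long. The carbon-hydrogen bond was expected to be stretched, with H8 drawn toward O4. The forecaster held that the hydrogen motion should be the more advanced part of the change.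

The geometry of the saddle point comes first: the calculation gives lengths of 2.08 Å for C8-C5 and 1.18 Å for O4-H8 and 1.49 Å for C8-H8 and 1.81 Å for C5-O4 at the transition state. For the ring-closing contact, the forecast of 2.10 Å for C8-C5 came out 0.02 Å too long, which counts as a hit. For the bond to hydrogen, the forecast of 1.40 Å for C8-H8 came out 0.09 Å too short, which counts as a hit.

Distances alone do not say what share of its change each bond has made, and a second measure is needed; the bond orders are of Wiberg's kind, in the IAO basis and the charges are IAO charges, at B3LYP-D3(BJ)/def2-SVP on the data set's geometries. For the two breaking bonds, C8-H8 has made 67% of its change in bond order at the transition state, and C5-O4 has made 58% of its change in bond order. For the two forming bonds, C8-C5 has made 37% of its change in bond order, and O4-H8 has made 51% of its change in bond order. On the pair that the forecast addressed: the blind forecast that C8-H8 would be further along than C8-C5 at the transition state holds: at the transition state, C8-C5 is less advanced than C8-H8. A second comparison involving the new carbon-carbon bond is also available: at the transition state, C5-O4 is further along than C8-C5. How evenly the four changes are shared is expressed by a synchronicity of 0.88 at the transition state. As to where the saddle point stands between the two sides, on average the four forming and breaking bonds stand at 53% of their change in bond order at the transition state, and the transition state is central.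

How is charge distributed over the four-atom ring? The calculation assigns a charge of -0.31 e on C8 at the transition state and a charge of 0.30 e on H8. The departing oxygen and its carbon carry a charge of -0.59 e on O4 and a charge of 0.42 e on C5.

The energies need their convention stated: what follows is electronic energy at B3LYP-D3/TZVP in the gas phase wherever nothing else is named, with each barrier counted from the reactant as the data set optimised it on its own. The energies are the RGD1 data set's own, at B3LYP-D3/TZVP; the set assigned the saddle point to this reaction with a trained classifier and reports no path followed from it at a DFT level; bond orders and charges are ours, at B3LYP-D3(BJ)/def2-SVP on the data set's geometries. The provenance limits what is shown, and the figures below are to be read with it in mind. The calculation gives a barrier of 88.1 kcal/mol in electronic energy at B3LYP-D3/TZVP in the gas phase (above the reactant as the data set optimised it on its own). On this quantity, the blind forecast of 82.0 kcal/mol for the barrier in electronic energy at B3LYP-D3/TZVP in the gas phase (above the reactant as the data set optimised it on its own) came out 6.1 kcal/mol too low. Comparing the two sides, the calculation gives a reaction energy of 36.9 kcal/mol in electronic energy at B3LYP-D3/TZVP in the gas phase (between the molecules of the two sides, each as the data set optimised it on its own). For the back reaction, addition of water to the cyclobutanone with opening of the ring, the calculation gives a 51.2 kcal/mol reverse barrier in electronic energy at B3LYP-D3/TZVP in the gas phase (above the separate products, each as the data set optimised it on its own).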